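Which bonds have to be made and broken, and between which labelled atoms, in `C[n:1]1[n:6][n:5][c:7](-c2ccc([N+](=O)[O-])cc2)[n:2]1>>C[N-:1][N+:2]#[C:7]c1ccc([N+](=O)[O-])cc1.[N:6]#[N:5]`?

The step drawn here, read from left to right, is a loss of dinitrogen from a 2,5-disubstituted tetrazole to a nitrile imine.

What is the starting molecule? It is a five-membered ring of four nitrogen atoms and one carbon atom. Going round the ring, the atoms run N1, N6, N5, C7, N2 and back to N1.

What sits at the reacting atoms? N1 bears a methyl group. C7 bears a benzene ring, and that benzene ring carries a nitro group at the position para to C7. N6, N5 and N2 bear no substituent.

Which bonds break? Two bonds break, both of them in the five-membered ring: C7-N5 breaks and N1-N6 breaks. The ring is cut in two places, and the pair N6 and N5 stands apart from the remaining atoms as a molecule of its own.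

Which bonds are made? No bond forms between atoms that were unbonded in the reactant. The two remaining changes lie between atoms that are already neighbours in the ring: N6-N5 and C7-N2 both change in order.

What is new in the products? N6-N5 is now the triple bond of dinitrogen. In the other product, C7-N2 is drawn as a triple bond, and the chain runs from the methyl group through N1 and N2 to C7 and on to the benzene ring. N2 carries a formal positive charge, and N1 carries a formal negative charge.

In this class one molecule passes through the saddle point; level, geometries and harmonic frequencies: B3LYP-D3(BJ)/def2-SVP, gas phase; both barriers count from the reactant at its lowest located minimum. Zero-point energy is what a molecule's vibrations keep at absolute zero; a barrier takes in its change from starting point to saddle point. This reaction's barrier: 44.0 kcal/mol in electronic energy, 40.0 kcal/mol with zero-point energy; the correction is -4.0 kcal/mol. 197 reactions counted for the class: a median correction of -3.7 kcal/mol, four in five between -3.9 kcal/mol and -3.6 kcal/mol. A margin of 0.2 kcal/mol around the electronic barrier less 3.7 kcal/mol took in at least four in five of these reactions: keep it for a further reaction. For this reaction the median correction gives 40.3 kcal/mol, the computed barrier 40.0 kcal/mol: a gap of 0.3 kcal/mol, outside the margin.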